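Notes to self, structures before anything else. Groups on the reacting atoms come first, read from the reaction as drawn: `CCCc1ccc(-[c:4]2[n:9][n:7][n:8](C)[n:5]2)cc1>>CCCc1ccc([C:4]#[N+:5][N-:8]C)cc1.[N:9]#[N:7]`. As drawn, from left to right, this step is a loss of dinitrogen from a 2,5-disubstituted tetrazole to a nitrile imine.

C4 is the one ring carbon, and it carries the aryl group, a benzene ring with a propyl chain para to the point of attachment. N8 carries the methyl group. N5, N7 and N9 carry nothing beyond their ring bonds, and no ring atom bears a hydrogen. The ring of `CCCc1ccc(-[c:4]2[n:9][n:7][n:8](C)[n:5]2)cc1` has five members, one carbon and four nitrogens, in the order C4, N9, N7, N8, N5 and back to C4. So the two substituted positions are C4 and N8: N5 lies between them on one side, and N9 and N7 lie between them on the other. The reactant is drawn with no formal charges.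

Two bonds break, C4-N9 and N8-N7, and the drawing shows no bond between atoms that were apart in the ring. These two breaks take the N7 and N9 pair out of the ring as a unit. That pair is the dinitrogen, `[N:9]#[N:7]`, with N7-N9 a triple bond. The open chain of C4, N5 and N8 remains in `CCCc1ccc([C:4]#[N+:5][N-:8]C)cc1`. C4-N5 is a triple bond there, N5 bears a formal plus charge, and N8 bears a formal minus charge beside its methyl group.

Both barriers are electronic energies in the gas phase, counted from the minimum at the reactant end of the path, on geometries from B3LYP-D3(BJ)/def2-SVP. 50.5 kcal/mol at M06-2X/def2-TZVP, 51.6 kcal/mol at ωB97M-V/def2-TZVP: this step's barrier moves by +1.1 kcal/mol between the two. The 55 steps of its class computed alike show +1.3 kcal/mol in the median for that change, eight of ten between +1.0 kcal/mol and +1.5 kcal/mol: this step lies inside that span. What to allow for on a next step of this class computed alike: 0.3 kcal/mol around the barrier at M06-2X/def2-TZVP with the class's median added, as in eight of ten or more of these steps. For this step too the sum came within the allowance: 51.8 kcal/mol, 0.2 kcal/mol from its barrier at ωB97M-V/def2-TZVP; with nothing added the two barriers lie 1.1 kcal/mol apart; this step is one of the 55 steps counted.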